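`C[C@@:3]1(c2c(F)c(F)c(F)c(F)c2F)[CH:5]=[CH:6][O:1]1>>C/[C:3](c1c(F)c(F)c(F)c(F)c1F)=[CH:5]/[CH:6]=[O:1]`

`C[C@@:3]1(c2cccc(F)c2)[CH:5]=[CH:6][O:1]1>>C/[C:3](c1cccc(F)c1)=[CH:5]/[CH:6]=[O:1]`

As drawn, from left to right, either reaction is a four-electron ring opening of a 2H-oxete.

The single change between the two structures is the aryl group on C3: the pentafluorophenyl member carries a pentafluorophenyl group there, and the 3-fluorophenyl member a 3-fluorophenyl group. In the pentafluorophenyl group, a fluorine atom stands on each of the five ring carbons that are free of the link to C3. The 3-fluorophenyl group has one fluorine atom, meta to the ring carbon joined to C3, and hydrogen on the other four free positions. Each reactant contains a four-membered ring of three carbons and one oxygen.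

Within that ring, O1 is bonded to C3 and C6, a double bond joins C5 and C6, and C3 is the saturated ring carbon. C3 is a stereocentre, with a methyl group and the aryl group as its two substituents outside the ring. The changed group therefore sits directly on a reacting atom, and its fluorine atoms stand further off on the aryl ring.

The reaction is the same in both members. The ring opens at O1-C3, the one bond that breaks. C5-C3 rises to a double bond, C6-C5 drops to a single bond, and O1-C6 rises to a double bond. Each product is an open-chain enal in which C6 is the aldehyde carbon. C3 is an alkene carbon bearing the methyl and aryl groups, and as drawn the methyl group and C6 stand trans across the C5-C3 double bond.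

Every barrier below is an electronic energy in the gas phase; no structure is optimised anew for either level: the geometries are those of B3LYP-D3(BJ)/def2-SVP; two barriers that lie 1.0 kcal/mol or less apart count as too close to call; a barrier means, for both members, the height above the reactant at its lowest located minimum.

At M06-2X/def2-TZVP one finds a barrier of 31.1 kcal/mol for the pentafluorophenyl member and of 29.3 kcal/mol for the 3-fluorophenyl member; the 3-fluorophenyl member's is the lower by 1.8 kcal/mol.

At ωB97M-V/def2-TZVP, the pentafluorophenyl member has a barrier of 28.4 kcal/mol and the 3-fluorophenyl member one of 26.5 kcal/mol: the 3-fluorophenyl member has the lower barrier, by 1.9 kcal/mol.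

With the change of level the pentafluorophenyl member's barrier moves by -2.7 kcal/mol and the 3-fluorophenyl member's by -2.8 kcal/mol; the 3-fluorophenyl member's barrier less the pentafluorophenyl member's makes a gap of -1.8 kcal/mol before the change and of -1.9 kcal/mol after, a move of 0.1 kcal/mol.

Among 368 counted pairs that 264 reactions of the class form, 2.6 kcal/mol is the median size of a barrier's move and 0.2 kcal/mol that of a gap's; eight of ten gaps move by 0.4 kcal/mol or less; the order that is called at M06-2X/def2-TZVP, in 296 pairs, stands at ωB97M-V/def2-TZVP in 288, is turned round in none and is too close to call in 8; this pair is one of those counted.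

For a further pair of this class, the estimate of the gap at ωB97M-V/def2-TZVP is the gap at M06-2X/def2-TZVP, to within 0.4 kcal/mol in eight cases of ten; a barrier by itself moves by 2.6 kcal/mol in the median, at least twice as far as a gap (0.2 kcal/mol); the 0.4 kcal/mol comes from the spread of the gaps' moves and says nothing of the error of either level.

This pair's gap moves by 0.1 kcal/mol, within the allowance of 0.4 kcal/mol; the pair's order holds: the 3-fluorophenyl member has the lower barrier at M06-2X/def2-TZVP and at ωB97M-V/def2-TZVP.

How often such an estimate holds was counted on some computed cases of the class; for further cases it may hold less often.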